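I begin with what sits around the reacting atoms in `O=[C:9]([O:6]O)[C:7](O)=[CH2:2]`. C9 is a carbonyl carbon. It carries O6, and O6 carries a further oxygen with its hydrogen, so this is a hydroperoxy group on an acyl carbon. C9 is also bonded to C7. C7 bears a hydroxyl group and is drawn with a double bond to the methylene carbon C2. Now the product, `O=[C:9]=[C:7](O)[CH2:2][O:6]O`. There O6 sits on C2, with its second oxygen still attached. I note the bonds. C2-O6 forms. C9-O6 breaks. C7-C2 drops to a single bond. C9-C7 rises to a double bond, so C9 stands between two double bonds in the product. The four reacting atoms C9, C7, C2 and O6 make a ring of four at the saddle point.

What would one expect from the structures alone? The forecaster reasoned that a four-centre shift of this kind would get no orbital help, so the barrier should be large. The forecaster thought the hydroxyl group on C7 would make C2 a better partner for O6. It reasoned that the second oxygen on O6 would weaken the acyl-oxygen bond and ease the shift. The forecaster judged the cumulated product to be high in energy, so the saddle point should lean toward the product. It therefore expected the forming bond to be further developed than the breaking bond is retained. Both distances were expected to be close to each other, with the forming one slightly shorter.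

Now the geometry at the saddle point. The calculation gives this comparison: C9-O6 at the transition state, 1.91 Å, is shorter than C2-O6, 1.95 Å. For the forming bond, the blind forecast of 1.95 Å for C2-O6 at the transition state came out exactly right, which counts as a hit. For the breaking bond, the forecast of 2.00 Å for C9-O6 came out 0.09 Å too long, which counts as a hit.

How far has each bond come? I fix the terms: by bond order is meant the Wiberg bond order in the IAO basis, by charge the IAO charge, at B3LYP-D3(BJ)/def2-SVP on the data set's geometries. The calculation gives a C2-O6 bond order of 0.46 at the transition state and a C9-O6 bond order of 0.42. As shares of the change, C2-O6 stands at 46% of its change in bond order, and C9-O6 stands at 61% of its change in bond order. The blind forecast that C2-O6 would be further along than C9-O6 at the transition state has the numbers leaning against it: they put C9-O6 ahead, though not by enough on every measure for a firm call. I leave it there. The carbon skeleton is next, and the calculation gives a C7-C2 bond order of 1.29 at the transition state and a C9-C7 bond order of 1.36. All four bonds enter one measure, for which the calculation gives a synchronicity of 0.86 at the transition state. Where does the saddle point stand between the two sides? By the calculation, on average the two forming and breaking bonds stand at 54% of their change in bond order at the transition state, and this is a central transition state.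

Where does the charge sit in the ring? The calculation gives a charge of -0.27 e on O6 at the transition state and a charge of 0.41 e on C9.

Only now the energies. The convention comes first: barriers are counted from the reactant as the data set optimised it on its own; unless something else is named they are given in electronic energy, in the gas phase, at B3LYP-D3/TZVP. The energies are the RGD1 data set's own, at B3LYP-D3/TZVP; the set assigned the saddle point to this reaction with a trained classifier and reports no path followed from it at a DFT level; bond orders and charges are ours, at B3LYP-D3(BJ)/def2-SVP on the data set's geometries. How high is the climb? The calculation gives a barrier of 71.9 kcal/mol in electronic energy at B3LYP-D3/TZVP in the gas phase (above the reactant as the data set optimised it on its own). Held against that number, the blind forecast of 47.0 kcal/mol for the barrier in electronic energy at B3LYP-D3/TZVP in the gas phase (above the reactant as the data set optimised it on its own) came out 24.9 kcal/mol too low. How do the two sides compare? The calculation gives a reaction energy of 29.2 kcal/mol in electronic energy at B3LYP-D3/TZVP in the gas phase (between the molecules of the two sides, each as the data set optimised it on its own). For the way back the calculation gives a reverse barrier of 42.7 kcal/mol in electronic energy at B3LYP-D3/TZVP in the gas phase (above the product as the data set optimised it on its own).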